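`O=S(=O)(c1ccccc1)[CH:9]=[N+:4]=[N-:6].N#C[C:8]#[C:3]C#N`

Let us look at what sits around the atoms that will react. C9 bears one hydrogen and a phenylsulfonyl group, and it is joined to N4, which is joined to the end nitrogen N6. C8 and C3 are the two carbons of a triple bond, and each bears a cyano group. Written out, the step we want to think through is `O=S(=O)(c1ccccc1)[CH:9]=[N+:4]=[N-:6].N#C[C:8]#[C:3]C#N>>N#C[C:8]1=[C:3](C#N)[N:6]=[N:4][C@H:9]1S(=O)(=O)c1ccccc1`. As drawn, from left to right, this step is a 1,3-dipolar cycloaddition of a diazo compound to an alkyne.

On the board, C9-C8 forms and N6-C3 forms, so a ring of five atoms closes: C9, C8, C3, N6 and N4. C9-N4 drops to a single bond, and C8-C3 drops to a double bond.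

What should we make of the climb? The forecaster reasoned that the sulfonyl group would make the dipole less reactive. It argued that the two cyano groups would put the empty orbital of the alkyne very low. The forecaster expected the filled orbital of the dipole to feed that empty orbital strongly enough to outweigh the sulfonyl group.

And the energy of the whole step? The forecaster reasoned that two new sigma bonds would replace two pi bonds. It expected the two cyano groups to stabilise the new alkene in the ring. It expected the loss of the diazo group and the ring itself to temper the gain. The forecaster concluded that the step would still run downhill.

Now we need numbers. Barriers are counted from the separated molecules; unless something else is named they are given in electronic energy, in the gas phase, at ωB97M-V/def2-TZVP//B3LYP-D3(BJ)/def2-SVP. For this saddle point the calculation gives a barrier of 12.7 kcal/mol in electronic energy above the separated molecules at ωB97M-V/def2-TZVP//B3LYP-D3(BJ)/def2-SVP in the gas phase. The blind forecast of 12.0 kcal/mol for the barrier in electronic energy above the separated molecules at ωB97M-V/def2-TZVP//B3LYP-D3(BJ)/def2-SVP in the gas phase was 0.7 kcal/mol too low, which counts as a hit.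

The two partners also meet in a complex at the reactant end of the path, and that minimum is a starting point of its own. From that minimum the climb comes out as a barrier of 18.5 kcal/mol in electronic energy above the complex of the two partners at ωB97M-V/def2-TZVP//B3LYP-D3(BJ)/def2-SVP in the gas phase. How far apart do the two zeros lie? Counted from the complex of the two partners the barrier in electronic energy at B3LYP-D3(BJ)/def2-SVP in the gas phase is 8.3 kcal/mol higher than counted from the separated molecules. The depth of the complex is no sharp number here: in a double-zeta basis close partners borrow each other's basis functions, and that lowers both the complex and the transition state by a few kcal/mol against the separated molecules.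

Now we keep the structures on the board and change only the method. On the geometries optimised at B3LYP-D3(BJ)/def2-SVP, the saddle point's and those of the minima on both sides, the barrier in electronic energy above the separated molecules in the gas phase comes to 7.9 kcal/mol at B3LYP-D3(BJ)/def2-SVP, 14.7 kcal/mol at M06-2X/def2-TZVP, 10.1 kcal/mol at PBE0-D3(BJ)/def2-TZVP, 15.1 kcal/mol at ωB97X-D/def2-TZVP and 12.7 kcal/mol at ωB97M-V/def2-TZVP. We hold each of the other methods against the one that made the geometries. Set against B3LYP-D3(BJ)/def2-SVP, PBE0-D3(BJ)/def2-TZVP//B3LYP-D3(BJ)/def2-SVP raises the barrier, counted from the separated molecules, by 2.2 kcal/mol, both in electronic energy in the gas phase. In the same comparison, set against B3LYP-D3(BJ)/def2-SVP, M06-2X/def2-TZVP//B3LYP-D3(BJ)/def2-SVP raises the barrier, counted from the separated molecules, by 6.8 kcal/mol, both in electronic energy in the gas phase. Likewise, set against B3LYP-D3(BJ)/def2-SVP, ωB97X-D/def2-TZVP//B3LYP-D3(BJ)/def2-SVP raises the barrier, counted from the separated molecules, by 7.2 kcal/mol, both in electronic energy in the gas phase.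

Now the other end of the path. The step shows a reaction energy in electronic energy between the minima at the two ends of the path at ωB97M-V/def2-TZVP//B3LYP-D3(BJ)/def2-SVP in the gas phase that comes to -47.4 kcal/mol. We also have a reaction energy in electronic energy between the minima at the two ends of the path at B3LYP-D3(BJ)/def2-SVP in the gas phase that comes to -43.1 kcal/mol. The calculation adds a reaction energy in electronic energy between the separate, relaxed molecules of the two sides at ωB97M-V/def2-TZVP//B3LYP-D3(BJ)/def2-SVP in the gas phase that comes to -53.1 kcal/mol. The blind forecast of -40.0 kcal/mol for the reaction energy in electronic energy between the separate, relaxed molecules of the two sides at ωB97M-V/def2-TZVP//B3LYP-D3(BJ)/def2-SVP in the gas phase was 13.1 kcal/mol too high.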